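`[CH3:8][OH:5].CC(C)C[N:1]=[C:7](C)C`

Two methyl groups sit on C7 of the imine and an isobutyl group sits on N1, the atom doubly bonded to C7, while the partner is methanol, in which C8 bears three hydrogens and O5 bears H5: `[CH3:8][OH:5].CC(C)C[N:1]=[C:7](C)C>>[CH2:8]=[O:5].CC(C)C[NH:1][CH:7](C)C`. The imine is that of acetone, with no hydrogen on C7. The isobutyl group is joined to N1 through its methylene carbon, and the branch point is the carbon next to that methylene. Two hydrogens pass from the neighbouring atoms C8 and O5 of methanol onto the neighbouring atoms C7 and N1 of the imine. Between the two carbons, the H8-C8 bond breaks and the H8-C7 bond forms. Between oxygen and nitrogen, the O5-H5 bond breaks and the H5-N1 bond forms. In the same step C8-O5 rises to a double bond, and methanol becomes formaldehyde, with two hydrogens on C8 and none on O5. C7-N1 drops to a single bond, and the imine becomes a secondary amine in which N1 and C7 each now bear a new hydrogen. The numbers of 54 reactions of our own computing, each, as drawn, an uncatalysed transfer of two hydrogens from an alcohol to an imine, stand together on a card (a summary in numbers, counted over reactions of one class) of this reaction's class; all of them pair an alkanol, a primary alcohol, or a secondary alcohol with a methyl group on the carbinol carbon, with an imine of formaldehyde, an N-methyl aldimine of another aldehyde or an imine of acetone; their size: 7 to 11 non-hydrogen atoms in all. Measured from the separated molecules, every barrier here is an electronic energy at ωB97M-V/def2-TZVP//B3LYP-D3(BJ)/def2-SVP in the gas phase. From 28.1 kcal/mol to 31.3 kcal/mol run the middle eight tenths of the card's barriers; the median of all is 29.4 kcal/mol. The card checks itself: one member is left out and estimated by the median of the rest, and so each in turn; the mean miss is 1.0 kcal/mol, and for 85% of the members the estimate comes within two kcal/mol. The card's estimate for this reaction, made without it, comes to 29.5 kcal/mol. The calculation on this reaction itself puts the barrier at 28.6 kcal/mol. Of the card's barriers eight in ten fill a range, and this one lies inside it. The estimate missed by 0.9 kcal/mol, too high; that is about as large as the card's mean error of 1.0 kcal/mol. At the saddle point, in eight of ten of the card's reactions H8-C7 measures between 1.51 Å and 1.54 Å; the card's estimate is 1.53 Å, the calculated length 1.54 Å; in eight of ten of the card's reactions H5-N1 measures between 1.10 Å and 1.16 Å; the card's estimate is 1.14 Å, the calculated length 1.10 Å; in eight of ten of the card's reactions H8-C8 measures between 1.26 Å and 1.29 Å; the card's estimate is 1.28 Å, the calculated length 1.27 Å; in eight of ten of the card's reactions O5-H5 measures between 1.32 Å and 1.47 Å; the card's estimate is 1.37 Å, the calculated length 1.48 Å.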